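What do the drawn structures show? The diene `[CH2:8]=[CH:5][C:7](=[CH2:3])C(F)(F)F` carries a trifluoromethyl group on C7, an inner carbon of the chain that runs from C3 through C7 and C5 to C8. The other partner, `CO/[CH:6]=[CH:1]/C#N`, has a methoxy group on C6 and a cyano group on C1, on opposite sides of its double bond. The reaction is `FC(F)(F)[C:7]([CH:5]=[CH2:8])=[CH2:3].CO/[CH:6]=[CH:1]/C#N>>CO[C@@H:6]1[CH2:8][CH:5]=[C:7](C(F)(F)F)[CH2:3][C@H:1]1C#N`. C8-C6 forms and C3-C1 forms, while C5-C7 rises to a double bond and C3-C7, C5-C8 and C1-C6 drop to single bonds. The transition state is exo, and its reacting atoms make a ring of six.

What would one expect from that alone? The forecaster reasoned that the methoxy group pushes electron density toward the carbon that bears the cyano group, so that this alkene should react only moderately with a diene. The forecaster thought that the trifluoromethyl group weakens the diene as a donor, so it expected a climb above that of a simple diene with a strong acceptor. The trade of two pi bonds for two sigma bonds and a ring should release much energy, and the forecaster assumed that the substituents would change this hardly at all.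

How are the energies counted? A convention comes first: unless something else is named, an energy here is an electronic energy at ωB97M-V/def2-TZVP on geometries from B3LYP-D3(BJ)/def2-SVP in the gas phase, and a barrier is counted from the separated molecules.

How high is the saddle point on that convention? The calculation finds a barrier of 24.0 kcal/mol in electronic energy above the separated molecules at ωB97M-V/def2-TZVP//B3LYP-D3(BJ)/def2-SVP in the gas phase. On the height of the climb, the blind forecast of 27.5 kcal/mol for the barrier in electronic energy above the separated molecules at ωB97M-V/def2-TZVP//B3LYP-D3(BJ)/def2-SVP in the gas phase came out 3.5 kcal/mol too high.

Where does the product lie? The optimised structures lead to a reaction energy in electronic energy between the separate, relaxed molecules of the two sides at ωB97M-V/def2-TZVP//B3LYP-D3(BJ)/def2-SVP in the gas phase that comes to -44.0 kcal/mol. The blind forecast of -41.0 kcal/mol for the reaction energy in electronic energy between the separate, relaxed molecules of the two sides at ωB97M-V/def2-TZVP//B3LYP-D3(BJ)/def2-SVP in the gas phase came out 3.0 kcal/mol too high.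

What does the kind of energy do to the same saddle point? Zero-point energy is the vibrational energy that a molecule keeps even in its lowest state. With it included, going from electronic energy to electronic energy with zero-point energy at B3LYP-D3(BJ)/def2-SVP in the gas phase raises the barrier, counted from the separated molecules, by 1.3 kcal/mol. For the enthalpy, going from electronic energy to enthalpy at B3LYP-D3(BJ)/def2-SVP in the gas phase moves the barrier, counted from the separated molecules, by 0.6 kcal/mol, which counts as about the same. For the harmonic free energy, going from electronic energy to free energy (harmonic, 1 atm) at B3LYP-D3(BJ)/def2-SVP in the gas phase raises the barrier, counted from the separated molecules, by 14.2 kcal/mol. With the low modes treated after Grimme, the same saddle point has a barrier of 39.1 kcal/mol in free energy (low modes after Grimme, 1 atm) above the separated molecules at ωB97M-V/def2-TZVP//B3LYP-D3(BJ)/def2-SVP in the gas phase. At the other standard state the computed value is a barrier of 37.2 kcal/mol in free energy (low modes after Grimme, 1 M) above the separated molecules at ωB97M-V/def2-TZVP//B3LYP-D3(BJ)/def2-SVP in the gas phase.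

From where else can the count start? The two partners form a complex ahead of the saddle point, and from there the calculation yields a barrier of 29.6 kcal/mol in electronic energy above the complex of the two partners at ωB97M-V/def2-TZVP//B3LYP-D3(BJ)/def2-SVP in the gas phase. On the geometry level itself, counted from the complex of the two partners the barrier in electronic energy at B3LYP-D3(BJ)/def2-SVP in the gas phase is 7.1 kcal/mol higher than counted from the separated molecules. One caution: in a basis of this size each partner borrows the other's basis functions once the two are close, which lowers the complex and the transition state by a few kcal/mol against the separated molecules (basis-set superposition).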